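The bonds to be made and broken can be named by their atom labels from this drawing: `CO[C@:4]12[CH:9]=[CH:7][C@H:8]([O:3][C:5]1=O)[CH:2]=[C:1]2OC>>CO[c:4]1[cH:9][cH:7][cH:8][cH:2][c:1]1OC.O=[C:5]=[O:3]`. The step drawn here, read from left to right, is a retro-Diels-Alder loss of carbon dioxide from the bicyclic adduct of a 2-pyrone and an alkyne. Two bonds break, C4-C5 and C8-O3, and no bond forms between atoms that were apart. The reactant, `CO[C:1]1=[CH:2][C@@H:8]2[CH:7]=[CH:9][C@@:4]1(OC)[C:5](=O)[O:3]2`, is a cage with C4 and C8 as its bridgeheads. Three bridges of two atoms each join them: C9 and C7 with a double bond between them, C1 and C2 with another, and the ester link of C5 and O3. C4 carries a methoxy group, and C1 carries the second one. C8 carries one hydrogen, and C5 a carbonyl oxygen. Breaking C4-C5 and C8-O3 takes out the bridge of C5 and O3 as one unit: O3-C5 rises to a double bond, and C5 leaves with both its oxygens as carbon dioxide, `O=C=O`. The six-membered carbon ring of C4, C9, C7, C8, C2 and C1 ends as a benzene ring, `CO[c:4]1[cH:9][cH:7][cH:8][cH:2][c:1]1OC`, with its two methoxy groups on the neighbouring atoms C4 and C1. Nothing was optimised in a solvent model: the gas-phase geometries are kept, and the energy in such a model is computed on them as they are; as its zero a barrier has the reactant at its lowest located minimum; one level serves throughout, B3LYP-D3(BJ)/def2-SVP, and the energies are electronic. In the gas phase this step's barrier is 12.4 kcal/mol; in a conductor-like polarizable continuum model of acetonitrile it is 9.4 kcal/mol; the shift with the change of medium is -3.0 kcal/mol. Taking the 367 counted steps of the class together, a median shift of -1.0 kcal/mol is found, and a span of -1.8 kcal/mol to -0.2 kcal/mol for eight of ten; this step belongs to those counted and lies below that span. As for a further step of this class, the estimate of the barrier in the conductor-like model of acetonitrile is the value in the gas phase less 1.0 kcal/mol; the margin that goes with the estimate is 0.8 kcal/mol, the span's greatest distance from the median; the margin is on the shift alone, not on how true the continuum model is; more than half of the median shift is margin here (0.8 kcal/mol of 1.0 kcal/mol): the direction carries to a further step, the size much less so. Carried out on this step, the rule gives 12.4 kcal/mol less 1.0 kcal/mol, that is 11.4 kcal/mol; the calculation in the conductor-like model of acetonitrile gives 9.4 kcal/mol, so that 2.0 kcal/mol lies between the two, outside the margin; had nothing been taken off, 3.0 kcal/mol would lie between the two.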